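Let us put the step on the board and read it slowly: `COC(=O)[C:4]#[N+:5][N-:3]C.CCN(C)[C:6]#[N:8]>>CCN(C)[c:6]1[n:3](C)[n:5][c:4](C(=O)OC)[n:8]1`. On the left, C4 carries the ester group and is drawn with a triple bond to N5, which bears the formal positive charge. N3 is attached to N5, bears the formal negative charge and carries a methyl group. In the second molecule, C6 carries a nitrogen with an ethyl and a methyl group, and N8 is the bare end of the cyano group, drawn with a triple bond to C6.

The step drawn here, read from left to right, is a 1,3-dipolar cycloaddition of a nitrile imine to a cyano group. Two bonds form: C4-N8 and N3-C6. In the product, these atoms and N5 make up a ring of five atoms.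

Now the questions for the whiteboard. How high is the saddle point between these two ends? From where do we count it? And what becomes of the number when we keep the geometries and change the method for the energy?

We need a convention before we write any energy down: energies are given in electronic energy at ωB97M-V/def2-TZVP//B3LYP-D3(BJ)/def2-SVP in the gas phase and a barrier is counted from the separated molecules, unless something else is named. On that footing, the calculation finds a barrier that comes to 8.3 kcal/mol in electronic energy above the separated molecules at ωB97M-V/def2-TZVP//B3LYP-D3(BJ)/def2-SVP in the gas phase.

And when the count begins elsewhere? The same saddle point carries a barrier that comes to 15.5 kcal/mol in electronic energy above the complex of the two partners at ωB97M-V/def2-TZVP//B3LYP-D3(BJ)/def2-SVP in the gas phase.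

Let us also compare the two zeros at the level of the geometries themselves. Counted from the complex of the two partners the barrier in electronic energy at B3LYP-D3(BJ)/def2-SVP in the gas phase is 10.4 kcal/mol higher than counted from the separated molecules. Keep basis-set superposition in mind: with a double-zeta basis, partners that sit close use each other's basis functions, so the complex and the saddle point both come out a few kcal/mol too low relative to the separated molecules.

Next we hold the saddle point and both minima in place and vary the level. The barrier in electronic energy above the separated molecules in the gas phase, always with the saddle point and the minima on both sides as optimised at B3LYP-D3(BJ)/def2-SVP, comes to 2.7 kcal/mol at B3LYP-D3(BJ)/def2-SVP, 8.4 kcal/mol at B3LYP/6-31G(d), 9.5 kcal/mol at M06-2X/def2-TZVP, 8.4 kcal/mol at ωB97X-D/6-311+G(d,p) and 8.3 kcal/mol at ωB97M-V/def2-TZVP.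

We can also take the shifts one at a time, each against the level of the geometries. For one method, going from B3LYP-D3(BJ)/def2-SVP to B3LYP/6-31G(d)//B3LYP-D3(BJ)/def2-SVP, in electronic energy in the gas phase, raises the barrier, counted from the separated molecules, by 5.7 kcal/mol. For another, going from B3LYP-D3(BJ)/def2-SVP to M06-2X/def2-TZVP//B3LYP-D3(BJ)/def2-SVP, in electronic energy in the gas phase, raises the barrier, counted from the separated molecules, by 6.8 kcal/mol. For a third, going from B3LYP-D3(BJ)/def2-SVP to ωB97X-D/6-311+G(d,p)//B3LYP-D3(BJ)/def2-SVP, in electronic energy in the gas phase, raises the barrier, counted from the separated molecules, by 5.7 kcal/mol.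

That leaves the question of where the step leads, which is the ring on the right of the board.

The path ends with a -73.9 kcal/mol reaction energy in electronic energy between the minima at the two ends of the path at B3LYP-D3(BJ)/def2-SVP in the gas phase.

The step carries a -80.6 kcal/mol reaction energy in electronic energy between the minima at the two ends of the path at ωB97M-V/def2-TZVP//B3LYP-D3(BJ)/def2-SVP in the gas phase.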